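Both reactions join the same aldehyde, `O=CCc1ccncc1`, to a diene that carries one substituent, and in both the carbon-oxygen double bond of the aldehyde adds across the two ends of the diene. The methyl member is drawn as `C[C:5]([CH:6]=[CH2:2])=[CH2:1].c1cc(C[CH:3]=[O:4])ccn1>>C[C:5]1=[CH:6][CH2:2][O:4][C@H:3](Cc2ccncc2)[CH2:1]1`, the chloro member as `Cl[C:5]([CH:6]=[CH2:2])=[CH2:1].c1cc(C[CH:3]=[O:4])ccn1>>Cl[C:5]1=[CH:6][CH2:2][O:4][C@@H:3](Cc2ccncc2)[CH2:1]1`. In each, the diene is the chain C1, C5, C6, C2, and the aldehyde brings C3 and O4. The pyridine ring hangs on a methylene group attached to C3 and is the same in both. Two bonds form, C1-C3 and C2-O4, and they close a ring of six atoms: C1, C3, O4, C2, C6 and C5. In the same step C3-O4, C1-C5 and C6-C2 each drop to a single bond, and C5-C6 rises to a double bond.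

The one change is the group on C5: methyl in `[CH2:2]=[CH:6][C:5](=[CH2:1])C`, chloro in `[CH2:2]=[CH:6][C:5](=[CH2:1])Cl`. C5 takes part in neither new bond, and it stands directly beside C1, an end of the diene and an atom that does form a new bond. What does this swap do to the barrier? How far have the new bonds come at the transition state, and how evenly? Where does the step end?

Unless something else is named, an energy here is an electronic energy at ωB97M-V/def2-TZVP on geometries from B3LYP-D3(BJ)/def2-SVP in the gas phase and a barrier is counted from the separated molecules. In the calculation, from the methyl member to the chloro member the barrier in electronic energy above the separated molecules at ωB97M-V/def2-TZVP//B3LYP-D3(BJ)/def2-SVP in the gas phase goes down by 1.2 kcal/mol, from 24.0 kcal/mol to 22.8 kcal/mol.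

The transition states come next. C1-C3 starts on the atom bonded to C5, and C2-O4 starts at the other end of the diene. How far have these bonds come in the two members, and what charge have C1, C2 and C3 taken on? By bond order is meant the Wiberg bond order in the IAO basis, by charge the IAO charge, at B3LYP-D3(BJ)/def2-SVP. As computed, the two members are about the same in the mean share of their change in bond order that the two forming bonds have made, the charge on C1, the charge on C2 and the charge on C3, all at the transition state. Along the path, the transition state is central in both members. How evenly do the bonds change? By the calculation's measure, the synchronicity at the transition state of the chloro member, 0.88, is larger than that at the transition state of the methyl member, 0.82. Now the oxygen of the aldehyde: it carries -0.46 e on O4 at the transition state of the methyl member and -0.44 e on O4 at the transition state of the chloro member.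

The step ends in the rings `CC1=CCO[C@H](Cc2ccncc2)C1` and `ClC1=CCO[C@@H](Cc2ccncc2)C1`. For this closing, the reaction energy in electronic energy between the separate, relaxed molecules of the two sides at ωB97M-V/def2-TZVP//B3LYP-D3(BJ)/def2-SVP in the gas phase for the methyl member, -29.8 kcal/mol, and that for the chloro member, -30.2 kcal/mol, are about the same. The calculation that supplied the geometries also has barriers of its own: the barrier in electronic energy above the separated molecules at B3LYP-D3(BJ)/def2-SVP in the gas phase for the methyl member, 18.0 kcal/mol, is higher than that for the chloro member, 16.3 kcal/mol.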